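The forecaster thought at once of a ring closure: an open chain whose far alkene carbon would swing round onto the central carbon of the ketene unit. The chain is `C/[CH:1]=[CH:3]\[C:2](N)=[C:5]=O` and the ring is `C[CH:1]1[C:5](=O)[C:2](N)=[CH:3]1`.

What do the drawn structures demand? C1 carries the methyl group and is doubly bonded to C3. C3 is joined to C2, which bears the amino group, and C2 is doubly bonded to C5, the carbon that carries the oxygen. The bond C1-C5 forms, and a ring of four atoms closes. C3-C1 drops to a single bond, C2-C3 rises to a double bond, and C2-C5 drops to a single bond.

How high would the climb be? The forecaster reasoned that the methyl group on C1 would neither help nor hinder much. It thought the amino group on C2 the stronger influence, on the mistaken premise that its lone pair should spread into the ketene unit and stabilise the open form; an amino group on that electron-rich carbon is known to destabilise a ketene. The forecaster argued that this supposed stabilisation would be partly given up while the ketene unit bends and rehybridises. It therefore expected a barrier above that of the same closure without substituents.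

Where on the path would the saddle point lie? The forecaster assumed that the new bond would stand about midway between the open distance and the final single bond. It reasoned that the reacting ends should already be close in the conjugated chain, and that the closure should release a moderate amount of energy. From this it expected a central transition state.

Now the geometry of the calculation. The path runs in one stage, and the saddle point has a single imaginary frequency of 544i cm-1. It shows C1-C5 measuring 2.19 Å at the transition state; the closed ring has C1-C5 measuring 1.56 Å at the product end of the path.

How far has the bonding moved at that point? A word on terms: by bond order is meant the Wiberg bond order in the IAO basis, by charge the IAO charge, at B3LYP-D3(BJ)/def2-SVP. The calculation gives a bond order of 0.38 for C1-C5 at the transition state, and C1-C5 has made 37% of its change in bond order. Around the ring it gives a bond order of 1.27 for C2-C5, a bond order of 1.34 for C2-C3 and a bond order of 1.39 for C3-C1.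

What of the charges on the two carbons that meet? In the open chain the calculation finds C5 with a charge of 0.39 e at the reactant end of the path and C1 with a charge of -0.16 e. The saddle point has C5 with a charge of 0.32 e at the transition state and C1 with a charge of -0.18 e.

Next the energies, for which barriers are counted from the minimum at the reactant end of the path; unless something else is named they are given in electronic energy, in the gas phase, at M06-2X/def2-TZVP//B3LYP-D3(BJ)/def2-SVP. The calculation gives a barrier of 26.9 kcal/mol in electronic energy above the minimum at the reactant end of the path at M06-2X/def2-TZVP//B3LYP-D3(BJ)/def2-SVP in the gas phase. For the whole step it gives a reaction energy of -9.9 kcal/mol in electronic energy between the minima at the two ends of the path at M06-2X/def2-TZVP//B3LYP-D3(BJ)/def2-SVP in the gas phase.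

On the barrier: the blind forecast of 27.0 kcal/mol for the barrier in electronic energy above the minimum at the reactant end of the path at M06-2X/def2-TZVP//B3LYP-D3(BJ)/def2-SVP in the gas phase came out 0.1 kcal/mol too high, which counts as a hit.

On the new bond: the blind forecast of 2.12 Å for C1-C5 at the transition state came out 0.07 Å too short, which counts as a hit.

On the place of the saddle point along the path: the blind forecast that the transition state would be central does not hold: this is an early transition state.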